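What does this nitro compound lose, and how high is the barrier for that step?

Let us begin with the groups on the reacting atoms, as the drawing has them: `CC(=O)O[CH2:7][C:3]1([N+:8](=[O:1])[O-:5])CCCCC1>>CC(=O)O[CH:7]=[C:3]1CCCCC1.[N:8](=[O:1])[OH:5]`. The step drawn here, read from left to right, is a five-centre loss of nitrous acid from a nitroalkane. The starting molecule, `CC(=O)O[CH2:7][C:3]1([N+:8](=[O:1])[O-:5])CCCCC1`, is an acetate ester that holds one saturated six-membered carbon ring. C3 is a quaternary carbon of that ring: besides its two ring neighbours, it bears the nitro group through N8 and the side chain through C7. C7 is a methylene carbon joined to C3, to the acetate oxygen and to two hydrogens, one of them H7. N8 carries a formal positive charge and two oxygens, O1 drawn double and O5 drawn single with a formal negative charge. Now for the changes. The H7-C7 bond breaks and the H7-O5 bond forms, which moves H7 from the side chain to the nitro oxygen. The C3-N8 bond breaks too, removing the nitrogen group from the ring. C7-C3 rises to a double bond that stands outside the ring, and the product is an enol acetate, in which C7 bears one hydrogen and the acetate oxygen. Nitrous acid leaves as a neutral molecule with the former H7 on O5.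

The class here is one where one molecule passes through the saddle point; the barriers stand above the reactant at its lowest located minimum, and B3LYP-D3(BJ)/def2-SVP supplied energies, geometries and harmonic frequencies, for an ideal gas at 298.15 K and 1 atm. From electronic to Gibbs free energy a barrier adds three changes: zero-point energy, thermal enthalpy, and entropy times minus the temperature. This step's barrier goes from 49.3 kcal/mol in electronic energy to 43.1 kcal/mol in free energy: by -6.2 kcal/mol. One molecule keeps its translation and nearly all its rotation: the entropy term alone comes to -1.2 kcal/mol. -5.3 kcal/mol is the median correction over 94 of the class's steps, and -6.4 kcal/mol to -4.5 kcal/mol holds four in five of them; the step told here lies inside that range. A margin of 1.1 kcal/mol around the electronic barrier less 5.3 kcal/mol took in at least four in five of these steps: keep it for a further step. For this step the median correction gives 44.0 kcal/mol, the computed barrier 43.1 kcal/mol: a gap of 0.9 kcal/mol, inside the margin.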